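`CC1(C2OCCO2)C[C:1](=[O+:4][O-:5])C1`

Look at the reactant with me. What sits on the reacting atoms? C1 carries two oxygens in a row: O4 is double-bonded to C1 and bears a formal plus charge, and O5, bound to O4 alone, bears a formal minus charge. What sits next to C1? A methylene group on each side, and both of them join a single carbon that bears a methyl group and a dioxolane ring. Count round the carbon skeleton and you find a four-membered ring.

Here is the step: `CC1(C2OCCO2)C[C:1](=[O+:4][O-:5])C1>>CC1(C2OCCO2)C[C:1]2(C1)[O:4][O:5]2`. As drawn, from left to right, this step is a closure of a carbonyl oxide to a dioxirane. What has to change? C1-O5 forms, and C1-O4 drops to a single bond. The product holds a three-membered ring of one carbon and two oxygens, and that carbon also belongs to the four-membered ring. Both formal charges are gone.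

The saddle point and the minima on both sides were optimised at B3LYP-D3(BJ)/def2-SVP. Every other level you meet today is a single point on those geometries. So you have two questions. How high is the barrier at the level of the geometry? And what does each other level give for this same saddle point?

Energies are given in electronic energy at B3LYP-D3(BJ)/def2-SVP in the gas phase and a barrier is counted from the reactant at its lowest located minimum, unless something else is named. For the closure of the ring you have a barrier that comes to 19.3 kcal/mol above the reactant at its lowest located minimum, in electronic energy at B3LYP-D3(BJ)/def2-SVP in the gas phase. The whole step comes with a reaction energy of -21.6 kcal/mol between the reactant and the product, each at its lowest located minimum, in electronic energy at B3LYP-D3(BJ)/def2-SVP in the gas phase.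

What does B3LYP/def2-SVP give? Its single point on the saddle point yields a barrier that comes to 19.5 kcal/mol above the reactant at its lowest located minimum, in electronic energy at B3LYP/def2-SVP//B3LYP-D3(BJ)/def2-SVP in the gas phase. For the whole step you find a reaction energy of -21.5 kcal/mol between the reactant and the product, each at its lowest located minimum, in electronic energy at B3LYP/def2-SVP//B3LYP-D3(BJ)/def2-SVP in the gas phase. With B3LYP-D3(BJ)/def2-SVP as the reference, B3LYP/def2-SVP//B3LYP-D3(BJ)/def2-SVP moves the barrier, counted from the reactant at its lowest located minimum, by no more than 0.2 kcal/mol, in electronic energy in the gas phase: the two values count as about the same.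

Now change the basis set and take B3LYP-D3(BJ)/def2-TZVP. Here the step has a barrier that comes to 18.8 kcal/mol above the reactant at its lowest located minimum, in electronic energy at B3LYP-D3(BJ)/def2-TZVP//B3LYP-D3(BJ)/def2-SVP in the gas phase. Beside it stands a reaction energy of -18.8 kcal/mol between the reactant and the product, each at its lowest located minimum, in electronic energy at B3LYP-D3(BJ)/def2-TZVP//B3LYP-D3(BJ)/def2-SVP in the gas phase. With B3LYP-D3(BJ)/def2-SVP as the reference, B3LYP-D3(BJ)/def2-TZVP//B3LYP-D3(BJ)/def2-SVP moves the barrier, counted from the reactant at its lowest located minimum, by no more than 0.5 kcal/mol, in electronic energy in the gas phase: the two values count as about the same.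

Two levels remain, and you take them one at a time. What about M06-2X/def2-TZVP? The calculation has a barrier that comes to 19.3 kcal/mol above the reactant at its lowest located minimum, in electronic energy at M06-2X/def2-TZVP//B3LYP-D3(BJ)/def2-SVP in the gas phase. Its figure for the whole step is a reaction energy of -26.1 kcal/mol between the reactant and the product, each at its lowest located minimum, in electronic energy at M06-2X/def2-TZVP//B3LYP-D3(BJ)/def2-SVP in the gas phase. From B3LYP-D3(BJ)/def2-SVP to M06-2X/def2-TZVP//B3LYP-D3(BJ)/def2-SVP the barrier, counted from the reactant at its lowest located minimum, moves by 0.0 kcal/mol: the two values count as about the same; both barriers are in electronic energy in the gas phase.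

And PBE0-D3(BJ)/def2-TZVP, the last name on your list? On the same structures you get a barrier that comes to 19.5 kcal/mol above the reactant at its lowest located minimum, in electronic energy at PBE0-D3(BJ)/def2-TZVP//B3LYP-D3(BJ)/def2-SVP in the gas phase. With it comes a reaction energy of -22.9 kcal/mol between the reactant and the product, each at its lowest located minimum, in electronic energy at PBE0-D3(BJ)/def2-TZVP//B3LYP-D3(BJ)/def2-SVP in the gas phase. With B3LYP-D3(BJ)/def2-SVP as the reference, PBE0-D3(BJ)/def2-TZVP//B3LYP-D3(BJ)/def2-SVP moves the barrier, counted from the reactant at its lowest located minimum, by no more than 0.2 kcal/mol, in electronic energy in the gas phase: the two values count as about the same.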